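`CC=[C:9]=[N:1][CH:6]=[C:5](C)C`

One bond has to be made: C5-C9 forms, joining the dimethyl-substituted alkene carbon C5 to the central carbon C9 of the cumulated unit. As this happens C5-C6 drops to a single bond. C6-N1 rises to a double bond. N1-C9 drops to a single bond. No bond is broken outright. The reactant is the open chain `CC=[C:9]=[N:1][CH:6]=[C:5](C)C` and the product is the ring `C/C=[C:9]1/[N:1]=[CH:6][C:5]1(C)C`.

What do the reacting atoms look like at the saddle point? C9, N1, C6 and C5 form a ring of four atoms there, with C5 and C9 as the two ends of the chain that meet. C9 keeps its double bond to the ethylidene carbon outside this ring, and C5 keeps both methyl groups.

From where is the height of this saddle point counted, and at which level were the structures found? In what comes next, barriers are counted from the minimum at the reactant end of the path; unless something else is named they are given in electronic energy, in the gas phase, at B3LYP-D3(BJ)/def2-SVP. The saddle point and the minima on both sides were optimised at this level, and every other level named below is a single point on those same structures.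

That leaves three things open. What does the dispersion term do to the barrier? What does the change to the other level do to it? How high is the barrier at each of the three levels?

The dispersion term comes up for an answer at once: the calculation gives that at B3LYP-D3(BJ)/def2-SVP, in electronic energy, the D3(BJ) dispersion term lowers the barrier, counted from the minimum at the reactant end of the path, by 1.1 kcal/mol.

Next comes the change of level, where the calculation finds that, set against B3LYP-D3(BJ)/def2-SVP, M06-2X/def2-TZVP//B3LYP-D3(BJ)/def2-SVP moves the barrier, counted from the minimum at the reactant end of the path, by 0.6 kcal/mol, which counts as about the same, both in electronic energy in the gas phase.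

Now the barriers themselves. According to the calculation, keeping the structures of the saddle point and of the minima on both sides as B3LYP-D3(BJ)/def2-SVP gave them, the barrier in electronic energy above the minimum at the reactant end of the path in the gas phase is 42.5 kcal/mol at B3LYP-D3(BJ)/def2-SVP, 43.6 kcal/mol at B3LYP/def2-SVP and 43.1 kcal/mol at M06-2X/def2-TZVP.

How do the two ends of the path lie relative to each other? The geometry's own level yields a reaction energy of 2.7 kcal/mol in electronic energy between the minima at the two ends of the path at B3LYP-D3(BJ)/def2-SVP in the gas phase. With the dispersion term left out, the calculation gives a reaction energy of 3.6 kcal/mol in electronic energy between the minima at the two ends of the path at B3LYP/def2-SVP//B3LYP-D3(BJ)/def2-SVP in the gas phase. The remaining level yields a reaction energy of 0.6 kcal/mol in electronic energy between the minima at the two ends of the path at M06-2X/def2-TZVP//B3LYP-D3(BJ)/def2-SVP in the gas phase.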